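In `c1ccc([C:2]#[N+:1][CH2-:6])cc1.c1coc([C:4]#[N:8])n1>>c1ccc([C:2]2=[N:1][CH2:6][N:8]=[C:4]2c2ncco2)cc1` the bonds to be made are C2-C4 and C6-N8, and no atom pair bonded on the left is parted on the right. The step drawn here, read from left to right, is a 1,3-dipolar cycloaddition of a nitrile ylide to a cyano group. The ylide `c1ccc([C:2]#[N+:1][CH2-:6])cc1` is an open chain of three heavy atoms, C2, N1 and C6, with a triple bond from C2 to N1. N1 bears a formal positive charge and C6 a formal negative charge. C6 is a methylene end with two hydrogens, and C2 bears a phenyl ring. The second molecule, `c1coc([C:4]#[N:8])n1`, is an oxazole whose ring carbon between oxygen and nitrogen bears the cyano group, with C4 as the cyano carbon and N8 as its terminal nitrogen. N8 carries no substituent. On the product side stands a single molecule, `c1ccc([C:2]2=[N:1][CH2:6][N:8]=[C:4]2c2ncco2)cc1`, with a five-membered ring made up of C2, N1, C6, N8 and C4. C2-C4 joins the phenyl-bearing carbon of the ylide to the cyano carbon, and C6-N8 joins the methylene end to the cyano nitrogen. C4-N8, a triple bond in the cyano group, is a double bond in the product, and the triple bond between C2 and N1 is a double bond there as well. The formal charges on N1 and C6 are absent on the product side. In the new ring, C4 bears the oxazole ring and C2 the phenyl ring, and C6 is the one atom with hydrogens. Both reaction energies are differences between the separate, relaxed molecules of the two sides, product side less reactant side; geometries, harmonic frequencies and energies are all computed at B3LYP-D3(BJ)/def2-SVP in the gas phase; the class is one in which two molecules become one. This step's reaction energy: -65.3 kcal/mol in electronic energy, -60.2 kcal/mol with zero-point energy; the correction is +5.1 kcal/mol. Every vibration keeps some energy even at absolute zero, its zero-point energy, and the correction is the change of that energy; one molecule made from two has more vibrations than the two had together. Across all classes, over 30,156 computed steps in which two molecules become one (none larger than 28 non-hydrogen atoms), the median of the corrections is +4.5 kcal/mol and four in five fall between +3.4 kcal/mol and +5.6 kcal/mol; without a class to go by, the rule by the count of molecules gives the estimate: the electronic reaction energy plus 4.5 kcal/mol, with a margin of 1.1 kcal/mol. That margin comes from the classes counted, most of them cycloadditions, and holds less often outside them. +5.3 kcal/mol is the median correction of 54 counted steps of this one class; four in five of them lie from +5.0 kcal/mol to +5.9 kcal/mol; this step lies inside that range. The class's rule gives a further step's reaction energy with zero-point energy as its electronic reaction energy plus 5.3 kcal/mol, and its margin is 0.6 kcal/mol, that range's farthest reach from its median, which covers at least four in five of the counted steps; what the margin covers is the correction's spread, not the error of a reaction energy. For this step the estimate by the count of molecules is -60.8 kcal/mol, the computed value -60.2 kcal/mol: 0.6 kcal/mol away, inside the count's margin of 1.1 kcal/mol. With the class's median instead, -65.3 kcal/mol plus 5.3 kcal/mol makes -60.0 kcal/mol, 0.2 kcal/mol away from the computed -60.2 kcal/mol, inside the class's margin of 0.6 kcal/mol; on this step the class's rule is the closer of the two.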